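The forecaster could see the drawn structures and the bonds that change, and it could see no number from the calculation. The reaction as drawn is `CC(=O)[N-:3]/[N+:6](C)=[N:7]/C.CC(=O)O[CH:4]=[CH2:1]>>CC(=O)O[C@H:4]1[N:3](C(C)=O)[N:6](C)[N:7](C)[CH2:1]1`.

The step drawn here, read from left to right, is a 1,3-dipolar cycloaddition of an azimine to an alkene.

Partner A is `C/[N:7]=[N+:6](\C)[N-:3]C(C)=O`, which bears N3, N6 and N7, and partner B is `[CH2:1]=[CH:4]OC(C)=O`, which bears C1 and C4.

Reading the drawing, N3 carries the acetyl group and the formal negative charge. N6 carries a methyl group and the formal positive charge, and N7 carries the other methyl group. On the alkene, C4 bears the acetoxy group and C1 is the bare methylene end. N7-C1 and N3-C4 form, and the drawn product has a ring of five atoms: C4, N3, N6, N7 and C1. N7-N6 drops to a single bond, and so does C1-C4.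

The forecaster reasoned that the acetyl group on N3 would draw the negative charge into its carbonyl and leave N3 a less eager end. It argued that N7 would be a neutral imine-type nitrogen ready to take electron density from the alkene. The forecaster thought that the acetoxy oxygen on C4 would push electron density toward C1 and make C1 the carbon best placed to start bonding. It expected N7-C1 to run ahead of N3-C4 at the transition state, with N3-C4 the longer of the two forming bonds. From this it guessed a length for each of them. The forecaster assumed that the acetyl group would calm partner A and that partner B would be only a modest reaction partner. From this it guessed a figure for the barrier above the complex of the two partners. The forecaster concluded that one bond partly formed and the other still long would make a central transition state.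

What a chemist planning this reaction wants to know is plain enough: what does the path look like, how high is the climb, and how far have the bonds come at the top?

The path runs in one stage. The saddle point on that path has a single imaginary frequency of 364i cm-1. Of the stretching of the two forming bonds in the imaginary mode, N7-C1 makes up 67%.

Now the two new bonds, one at a time. The optimised structure has N7-C1 at 2.04 Å at the transition state. The forecast of 2.08 Å for N7-C1 is 0.04 Å longer than the calculated value and counts as a hit. At the nitrogen bearing the acetyl group, the calculation has N3-C4 at 2.17 Å. The forecast of 2.38 Å for N3-C4 is 0.21 Å longer than the calculated value. In the finished ring the pair reaches N7-C1 at 1.45 Å at the product end of the path and N3-C4 at 1.44 Å.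

Next, what all this costs in energy. Energies are given in free energy (low modes after Grimme, 1 atm) at ωB97M-V/def2-TZVP//B3LYP-D3(BJ)/def2-SVP in the gas phase, unless something else is named, and a barrier is counted from the complex of the two partners. Getting each partner into shape for the reaction has a price: the electronic distortion energy of partner A at B3LYP-D3(BJ)/def2-SVP in the gas phase, 9.9 kcal/mol, and that of partner B, 10.5 kcal/mol, are about the same. Against that price stands an electronic interaction energy of -14.4 kcal/mol between the two distorted partners at the transition state at B3LYP-D3(BJ)/def2-SVP in the gas phase. Across the whole step the calculation gives a reaction energy in free energy (low modes after Grimme, 1 atm) between the minima at the two ends of the path at ωB97M-V/def2-TZVP//B3LYP-D3(BJ)/def2-SVP in the gas phase that comes to -28.0 kcal/mol. Next comes a barrier in electronic energy above the separated molecules at B3LYP-D3(BJ)/def2-SVP in the gas phase that comes to 6.1 kcal/mol. The figure to plan around is a barrier in free energy (low modes after Grimme, 1 atm) above the complex of the two partners at ωB97M-V/def2-TZVP//B3LYP-D3(BJ)/def2-SVP in the gas phase that comes to 24.6 kcal/mol. The blind forecast of 20.5 kcal/mol for the barrier in free energy (low modes after Grimme, 1 atm) above the complex of the two partners at ωB97M-V/def2-TZVP//B3LYP-D3(BJ)/def2-SVP in the gas phase lies 4.1 kcal/mol under the calculated value.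

That leaves the look of the saddle point. The charges are IAO charges and the bond orders are of Wiberg's kind, in the IAO basis, at B3LYP-D3(BJ)/def2-SVP. On the orbitals of the two partners, the gap from the HOMO of partner B to the LUMO of partner A at B3LYP-D3(BJ)/def2-SVP, 4.9 eV, is smaller than the gap from the HOMO of partner A to the LUMO of partner B at B3LYP-D3(BJ)/def2-SVP, 5.9 eV. Partner B has given up 0.06 e of charge at the transition state, and partner A has taken up 0.06 e of charge at the transition state. The two forming bonds show a bond order of 0.44 for N7-C1 at the transition state and a bond order of 0.33 for N3-C4. The bonds within the partners stand at a bond order of 1.32 for N7-N6, a bond order of 1.45 for C1-C4 and a bond order of 1.20 for N6-N3. On average the two forming bonds stand at 38% of their change in bond order. The blind forecast that the transition state would be central does not hold: this is an early transition state.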